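An unsaturated carboxylic acid, a vinyl group joined through a methylene carbon to a carboxylic acid group, meets methanol, and the product is a geminal diol with a methoxymethyl arm: `C=[CH:6][CH2:7][C:4](O)=[O:1].C[OH:3]>>C=[CH:6][C:4](O)([OH:1])[CH2:7][O:3]C`. As drawn, C4-C6, C7-O3 and O1-H3 form, while C7-C6 and O3-H3 break, and the reacting atoms make a ring of six atoms at the transition state. In the calculation, at the reactant end of the path the two partners lie side by side in one complex.

Atom by atom, the IAO charge, at B3LYP-D3(BJ)/def2-SVP, in e at the reactant end of the path, then at the transition state, then at the product end: C6 -0.11, -0.15, -0.15; C7 -0.30, -0.09, -0.05; O3 -0.55, -0.47, -0.38; H3 0.33, 0.34, 0.34; O1 -0.46, -0.64, -0.54; C4 0.54, 0.44, 0.39. O1 is the carbonyl oxygen of the acid group, bonded to C4 alone at the start and carrying the hydroxyl hydrogen (the former H3) in the product; the largest shift toward negative charge among the named atoms on the way to the transition state is O1's: 0.18 e. C7 is the methylene carbon between the vinyl group and the acid carbon, and in the product it sits between the acid carbon and the methoxy oxygen O3; on the way to the transition state C7 has become more positive by 0.21 e: the largest such shift among the named atoms.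

Bond by bond, the Wiberg order (IAO basis, at B3LYP-D3(BJ)/def2-SVP) at the reactant end of the path, the transition state, the product end: C4-C6 0.02, 0.68, 0.97; C7-O3 0.01, 0.28, 0.97; O1-H3 0.07, 0.16, 0.82; C7-C6 1.01, 0.32, 0.01; O3-H3 0.80, 0.70, 0.05; C4-O1 1.74, 1.28, 0.98. The vinyl carbon C6 leaves the methylene carbon and ends on the former carbonyl carbon C4, whereas H3 is the hydroxyl hydrogen of methanol; at the transition state C4-C6, which forms, has gone through 70% of its change in bond order, the most among the bonds that form or break, and O1-H3, which forms, through 12%, the least. The synchronicity at the transition state is 0.60: it is counted only over the bonds that form or break (C4-C6, C7-O3, O1-H3, C7-C6 and O3-H3), not over those that only change their order, and 1 would mean that all of them have gone through the same share of their change in bond order. Added up over the changing bonds that end at one atom, the Wiberg orders at the reactant end of the path, at the transition state and at the product end come to: O1 (O1-H3 and C4-O1): 1.81, 1.44, 1.80, lowest at the transition state; C7 (C7-O3 and C7-C6): 1.02, 0.60, 0.98, lowest at the transition state. For this migration of the vinyl group with addition of methanol across C7 and O1, the calculation gives a 78.3 kcal/mol barrier in electronic energy above the separated molecules at ωB97M-V/def2-TZVP//B3LYP-D3(BJ)/def2-SVP in the gas phase.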